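What lay open to the forecaster was the drawing of the reaction, `COC[NH2+:6][BH3-:9].CC[C:5](C(F)(F)F)=[O:3]>>COC[NH:6][BH2:9].CC[C@@H:5](C(F)(F)F)[OH:3]`, and what lay hidden was every number of the calculation. The step drawn here, read from left to right, is a transfer of two hydrogens from an amine borane to a carbonyl group. Partner A is `[BH3-:9][NH2+:6]COC`, which bears N6, H9, H6 and B9, and partner B is `CC[C:5](=[O:3])C(F)(F)F`, which bears O3 and C5. The products are `BNCOC` and `CC[C@H](O)C(F)(F)F`.

Start with what the drawing shows. In partner A the nitrogen N6 carries H6, a second hydrogen and the methoxymethyl group. It is bound to the boron B9, which carries H9 and two further hydrogens. Nitrogen is drawn with a plus charge and boron with a minus charge. In partner B the carbon C5 carries the ethyl group and the trifluoromethyl group and is double-bonded to O3. Two bonds must break, H6-N6 and B9-H9, and two must form, H6-O3 and H9-C5. C5-O3 drops to a single bond.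

From these structures one would expect H9 to leave boron as a hydride and H6 to leave nitrogen as a proton. The forecaster reasoned that the carbonyl carbon should take the hydride and the basic oxygen should take the proton in one movement. The forecaster argued that the trifluoromethyl group on C5 would make that carbon an easier target for the hydride. It expected a strongly exothermic step. The forecaster concluded that the driving force and the activated carbon should keep the barrier down, and it put a figure on that barrier. The forecaster assumed that the forming bonds would be in mid-course at the saddle point, and it pictured a central transition state. It thought the hydride would be the more advanced of the two transfers, with the proton transfer to oxygen trailing somewhat. The forecaster then guessed a length for each of the two forming bonds.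

Now the calculation. The setting, unless another is named: electronic energy, ωB97M-V/def2-TZVP//B3LYP-D3(BJ)/def2-SVP, the gas phase, with a barrier measured from the separated molecules. The saddle point that joins the two sides has a single imaginary frequency of 482i cm-1. The whole step comes with a reaction energy that comes to -27.6 kcal/mol in electronic energy between the separate, relaxed molecules of the two sides at ωB97M-V/def2-TZVP//B3LYP-D3(BJ)/def2-SVP in the gas phase.

How high is the pass? The calculation puts it at a barrier of 10.5 kcal/mol in electronic energy above the complex of the two partners at ωB97M-V/def2-TZVP//B3LYP-D3(BJ)/def2-SVP in the gas phase. Seen from the other starting point, the pass stands at a barrier of -0.2 kcal/mol in electronic energy above the separated molecules at ωB97M-V/def2-TZVP//B3LYP-D3(BJ)/def2-SVP in the gas phase. The blind forecast of 14.0 kcal/mol for the barrier in electronic energy above the separated molecules at ωB97M-V/def2-TZVP//B3LYP-D3(BJ)/def2-SVP in the gas phase was 14.2 kcal/mol too high. The separated molecules first bind to a complex that lies 10.7 kcal/mol below them; the saddle point lies above that complex and below the separated molecules: hence the minus sign.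

What does it take to reach that geometry? Each partner pays for the shape it must take, and the electronic distortion energy of partner A at B3LYP-D3(BJ)/def2-SVP in the gas phase, 16.6 kcal/mol, and that of partner B, 15.7 kcal/mol, are about the same. Set against those costs is an electronic interaction energy of -40.3 kcal/mol between the two distorted partners at the transition state at B3LYP-D3(BJ)/def2-SVP in the gas phase.

Next, the atoms themselves. Follow H9 across the gap. On boron it begins with a B9-H9 distance of 1.23 Å at the reactant end of the path, and at the saddle point it stands at a B9-H9 distance of 1.37 Å at the transition state. The finished alcohol has an H9-C5 distance of 1.11 Å at the product end of the path, and the saddle point has an H9-C5 distance of 1.39 Å at the transition state. The forecast of 1.40 Å for H9-C5 was 0.01 Å too long, which counts as a hit.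

Then the other hydrogen. H6 begins on nitrogen with an H6-N6 distance of 1.03 Å at the reactant end of the path, and the saddle point has an H6-N6 distance of 1.10 Å at the transition state. On the oxygen side the alcohol ends with an H6-O3 distance of 0.97 Å at the product end of the path, and the saddle point has an H6-O3 distance of 1.46 Å at the transition state. The forecast of 1.30 Å for H6-O3 was 0.16 Å too short.

Lengths alone leave open how much bonding each contact carries, so bond orders come next. The charges are IAO charges and the bond orders are of Wiberg's kind, in the IAO basis, at B3LYP-D3(BJ)/def2-SVP. The bond order of H9-C5 at the transition state, 0.41, is larger than that of H6-O3, 0.22. The bond order of H6-N6 at the transition state, 0.66, is larger than that of B9-H9, 0.51. The saddle point also carries a bond order of 1.39 for C5-O3 at the transition state and a bond order of 0.89 for B9-N6.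

What about the electrons? On the orbitals, the gap from the HOMO of partner A to the LUMO of partner B at B3LYP-D3(BJ)/def2-SVP, 5.8 eV, is smaller than the gap from the HOMO of partner B to the LUMO of partner A at B3LYP-D3(BJ)/def2-SVP, 8.2 eV. On the flow of charge, partner A has given up 0.31 e of charge at the transition state.

The motion across the pass can be read as well: of the stretching of the four forming and breaking bonds in the imaginary mode, H9-C5 makes up 54%, while of the stretching of the four forming and breaking bonds in the imaginary mode, H6-O3 makes up 21%.

That leaves the look of the transition state. How far has each bond come? H9-C5 has made 44% of its change in bond order at the transition state, and B9-H9 has made 47% of its change in bond order. On the side of H6, H6-O3 has made 23% of its change in bond order, and H6-N6 has made 23% of its change in bond order. The four forming and breaking bonds have made 34% of their change in bond order on average, with a synchronicity of 0.78 at the transition state. Along the path the bonds change in one stage. The blind forecast that the transition state would be central does not hold: the saddle point is early.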